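What sits on and next to the reacting atoms in `CC[C:8](=[O:2])/[C:3](OC(F)(F)F)=[C:1](/C)[O:4][C:5](C)=O>>CC/[C:8]([O:2][C:5](C)=O)=[C:3](\OC(F)(F)F)[C:1](C)=[O:4]`? On the left, C8 is a ketone carbon: it carries an ethyl group, a double bond to O2 and a single bond to C3. C3 is an alkene carbon with a trifluoromethoxy group, and its double bond runs to C1. C1 carries a methyl group and O4. O4 is the ester oxygen: it links C1 to C5, the carbon of an acetyl group, and C5 carries a methyl group and a doubly bound oxygen of its own.

What kind of step connects the two sides?

As drawn, from left to right, this step is a 1,5-shift of an acyl group between the two oxygens of an enol ester of a 1,3-dicarbonyl compound.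

Which two oxygens are they here? O4, on C1, carries the acetyl group on the left. O2, on C8, carries it on the right. The atoms O2, C8, C3, C1 and O4 make up one open chain, and C5 passes from one end of that chain to the other.

Which bonds change? O2-C5 is the new bond, and O4-C5 breaks. Along the chain, O2-C8 drops to a single bond, C8-C3 rises to a double bond, C3-C1 drops to a single bond and C1-O4 rises to a double bond. The acetyl group keeps its methyl group and its doubly bound oxygen throughout.

What is new in the product, `CC/[C:8]([O:2][C:5](C)=O)=[C:3](\OC(F)(F)F)[C:1](C)=[O:4]`? The enol ester now stands at C8, which bears the acetyl group through O2 beside its ethyl group, and C1 is now a ketone carbon with its methyl group.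

Counted from the reactant at its lowest located minimum: electronic energies, gas phase, geometries from B3LYP-D3(BJ)/def2-SVP throughout.

This step's barrier is 12.7 kcal/mol at B3LYP-D3(BJ)/def2-SVP and 12.5 kcal/mol at B3LYP-D3(BJ)/def2-TZVP: it moves by -0.2 kcal/mol. That move has a median of -0.1 kcal/mol in its class (160 steps computed alike) and runs from -0.5 kcal/mol to +0.7 kcal/mol in eight of ten: this step lies inside that span. A small median move, -0.1 kcal/mol: on a next step of this class computed alike allow for 0.8 kcal/mol around the barrier at B3LYP-D3(BJ)/def2-SVP with the median added: so near the sum came to the barrier at B3LYP-D3(BJ)/def2-TZVP in eight of ten or more of these steps. Held against this step: the sum, 12.6 kcal/mol, lies 0.1 kcal/mol from the barrier at B3LYP-D3(BJ)/def2-TZVP, 12.5 kcal/mol: inside the allowance.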